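In this case the forecaster saw the structures, the bond that must form, the level and the medium, and it saw no number from the calculation. The reaction as drawn is `CC(C)C/[N:7]=[CH:6]/[CH:1]=[N+:5]=[N-:4]>>CC(C)C[n:7]1[cH:6][cH:1][n:5][n:4]1`. As drawn, from left to right, this step is a ring closure of an alpha-diazoimine to a 1,2,3-triazole. The chain starts from an isobutyl group on N7. N7 is doubly bonded to C6, C6 is joined to C1, and C1 carries the diazo group, with N5 attached to it and N4 at its end. The drawing shows that a new bond N7-N4 forms. The product `CC(C)Cn1ccnn1` is a five-membered ring. Energies, distances along the path and bond orders all lay outside what the forecaster could see.

The forecaster reasoned that the closure would be strongly downhill in free energy. It reasoned that the benefit of the ring would arrive only as the ring completed, so the transition state should be early. The new bond should therefore still be long at that point. The forecaster argued that the chain would first have to rotate to bring the two nitrogens toward each other. It judged that the isobutyl group would swing out of the way. The barrier, it reasoned, would pay for that rotation and for a partial loss of conjugation in the open chain. From these costs the forecaster inferred one value for the barrier and one for the N7-N4 distance.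

From here on, what follows is free energy (harmonic, 1 M) at ωB97M-V/def2-TZVP on geometries from B3LYP-D3(BJ)/def2-SVP in the gas phase wherever nothing else is named, with each barrier counted from the reactant at its lowest located minimum. The path has a single stage, and the saddle point carries a single imaginary frequency of 186i cm-1. Across the whole step the calculation has a reaction energy of -23.9 kcal/mol in free energy (harmonic, 1 M) between the separate, relaxed molecules of the two sides at ωB97M-V/def2-TZVP//B3LYP-D3(BJ)/def2-SVP in the gas phase.

The height of the climb is the next question, beginning with the effect of a surrounding medium: going from the gas phase to the SMD (solvation model based on density) continuum model of acetonitrile at B3LYP-D3(BJ)/def2-SVP, in electronic energy, moves the barrier, counted from the reactant at its lowest located minimum, by 0.2 kcal/mol, which counts as about the same. The check is repeated for a second solvent: going from the gas phase to the SMD (solvation model based on density) continuum model of toluene at B3LYP-D3(BJ)/def2-SVP, in electronic energy, moves the barrier, counted from the reactant at its lowest located minimum, by 0.5 kcal/mol, which counts as about the same. The functionals can then be set side by side. With the saddle point and the minima on both sides kept as optimised at B3LYP-D3(BJ)/def2-SVP, the barrier in free energy (harmonic, 1 M) above the reactant at its lowest located minimum in the gas phase comes to 8.3 kcal/mol at B3LYP-D3(BJ)/def2-SVP, 11.1 kcal/mol at M06-2X/6-31G(d), 9.4 kcal/mol at PBE0-D3(BJ)/def2-TZVP, 9.5 kcal/mol at ωB97X-D/def2-SVP and 10.1 kcal/mol at ωB97M-V/def2-TZVP. The blind forecast of 14.0 kcal/mol for the barrier in free energy (harmonic, 1 M) above the reactant at its lowest located minimum at ωB97M-V/def2-TZVP//B3LYP-D3(BJ)/def2-SVP in the gas phase was 3.9 kcal/mol too high.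

The forming bond comes next, and the calculation shows N7-N4 measuring 1.35 Å at the product end of the path and N7-N4 measuring 2.28 Å at the transition state. The forecast of 2.15 Å for N7-N4 was 0.13 Å too short, which counts as a hit.

The electronic structure of the saddle point remains to be read, and here the charges are IAO charges and the bond orders are of Wiberg's kind, in the IAO basis, at B3LYP-D3(BJ)/def2-SVP. The attacking nitrogen carries a charge of -0.31 e on N7 at the reactant end of the path and a charge of -0.27 e on N7 at the transition state. Its partner carries a charge of -0.08 e on N4 at the reactant end of the path and a charge of -0.05 e on N4 at the transition state. For the new bond the calculation has N7-N4 with a bond order of 0.32, and N7-N4 stands at 21% of its change in bond order. The bonds of the chain show C6-C1 with a bond order of 1.20, N7-C6 with a bond order of 1.73 and N5-N4 with a bond order of 2.21. The blind forecast that the transition state would be early holds: the transition state is early.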